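We start at the board with what sits on the reacting atoms in `O=c1o[cH:7][cH:5][cH:9][cH:3]1.C/[CH:8]=[CH:6]\Cl>>C[C@@H:8]1[C@H:3]2C(=O)O[C@H:7]([CH:5]=[CH:9]2)[C@@H:6]1Cl`. In the ring of `O=c1[cH:3][cH:9][cH:5][cH:7]o1`, C3 stands next to the carbonyl carbon, C7 carries the ring oxygen, and C9 and C5 lie between them. In `C/[CH:8]=[CH:6]\Cl`, C8 carries the methyl group and C6 carries the chlorine. The step drawn here, read from left to right, is a Diels-Alder reaction of a 2-pyrone with an alkene. Two bonds form, C3-C8 and C7-C6. C9-C5 rises to a double bond, and C3-C9, C5-C7 and C8-C6 each drop to a single bond.

What might we look for from the structures alone? The forecaster reasoned that neither partner carried groups strong enough to stabilise an intermediate, so the path should run in one stage. The forecaster mistook C3 next to the carbonyl for the most electron-poor end of the ring diene, which in this pyrone is C7. It reasoned that the chlorine and the methyl group would leave C8 with the larger share of nucleophilic character. On that pairing C3-C8 should change before C7-C6. The forecaster judged that the alkene substituents and the puckering ring would put the transition state in the central region of the path. The forecaster reasoned that the pyrone would be a reluctant diene and that the alkene would bring no strong activating group; it concluded that the step would be sluggish.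

Now let us walk the path from the reactant end. Unless something else is named, barriers are counted from the complex of the two partners and given in electronic energy, in the gas phase, at B3LYP-D3(BJ)/def2-SVP. The bond orders are of Wiberg's kind, in the IAO basis. We put a finger on C3-C8 and C7-C6: once 1% of the stretch of the path in which the bonds change lies behind, the electronic energy at B3LYP-D3(BJ)/def2-SVP in the gas phase has come to 11.7 kcal/mol above the complex of the two partners; C3-C8 measures 2.69 Å (bond order 0.05), C7-C6 measures 2.60 Å (0.06).

Where does the transition state lie? 46% of the stretch of the path in which the bonds change lies before the transition state. The blind forecast that the transition state would be central does not hold: judged by how far the bond changes have come, the transition state is early.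

How high is the climb? The calculation gives a 28.0 kcal/mol barrier above the complex of the two partners, in electronic energy at ωB97M-V/def2-TZVP//B3LYP-D3(BJ)/def2-SVP in the gas phase. Beside it stands a 25.7 kcal/mol barrier above the complex of the two partners, in electronic energy at B3LYP-D3(BJ)/def2-SVP in the gas phase. The blind forecast of 26.0 kcal/mol for the barrier in electronic energy above the complex of the two partners at B3LYP-D3(BJ)/def2-SVP in the gas phase came out 0.3 kcal/mol too high, which counts as a hit.

As for the shape of the path, the blind forecast that the path would run in one stage holds: the path runs in one stage.

Do the two new bonds change together or one after the other? The forecast that C3-C8 would change before C7-C6 along the path has the numbers leaning against it: they put C7-C6 ahead, though not by enough on every measure for a firm call.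

We return to C3-C8 and C7-C6 on the board: once 50% of the stretch of the path in which the bonds change lies behind, the electronic energy at B3LYP-D3(BJ)/def2-SVP in the gas phase has come to 25.4 kcal/mol above the complex of the two partners; C3-C8 measures 2.24 Å (bond order 0.41), C7-C6 measures 2.07 Å (0.48). The point at 50% of that stretch is not the path's end: its energy stands 41.4 kcal/mol above the minimum at the product end of the path. Next comes a reaction energy that comes to -16.0 kcal/mol between the minima at the two ends of the path, in electronic energy at B3LYP-D3(BJ)/def2-SVP in the gas phase.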